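Faced with `C[C:8](C)(/[CH:6]=[CH:7]/c1cccc(F)c1)[S:4][C:5]#[N:3]>>C[C:8](C)=[CH:6][C@@H:7](c1cccc(F)c1)[N:3]=[C:5]=[S:4]`, the forecaster reasoned that the thiocyanate on the tertiary carbon C8 should migrate to the benzylic carbon C7 in one concerted shift through a six-membered cyclic arrangement.

The step drawn here, read from left to right, is a [3,3]-sigmatropic rearrangement of an allylic cyanate or thiocyanate to an isocyanate or isothiocyanate.

What do the structures themselves fix? S4 is bonded to C8 and to C5, and C5 carries N3 through a triple bond. C8 bears two methyl groups and is joined to C6. C6 is double-bonded to C7, and C7 bears the fluorinated phenyl ring. N3-C7 forms and S4-C8 breaks. C6-C7 drops to a single bond, C8-C6 rises to a double bond and C5-S4 rises to a double bond. The triple bond N3-C5 becomes a double bond.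

How high should the barrier be? The forecaster reasoned that no charges would need to develop fully in this shift. It argued that the breaking bond at a tertiary centre should be weak and able to bear partial positive charge as it stretches. The benzylic C7 should also stabilize partial positive charge. The forecaster concluded that the two methyl groups should lower the barrier further.

Where should the transition state lie? The forecaster reasoned that the step should release energy, with the isothiocyanate as the more stable linkage and a trisubstituted alkene in the product. It concluded that this should favour a transition state on the reactant side with both partial bonds long. The forecaster judged that the transition state would be early.

And the two partial bonds? The forecaster assumed that S4-C8 would be stretched beyond a normal bond because it ends at a tertiary carbon and involves large sulfur. The forecaster pictured N3-C7 as the shorter partial bond, with the smaller nitrogen only beginning to engage the benzylic carbon.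

Now the calculation, and with it the energy. Unless something else is named, barriers are counted from the reactant at its lowest located minimum and given in electronic energy, in the gas phase, at ωB97M-V/def2-TZVP//B3LYP-D3(BJ)/def2-SVP. The overall balance of the step is a -1.7 kcal/mol reaction energy between the reactant and the product, each at its lowest located minimum, in electronic energy at ωB97M-V/def2-TZVP//B3LYP-D3(BJ)/def2-SVP in the gas phase. The climb from the reactant is a barrier that comes to 23.3 kcal/mol above the reactant at its lowest located minimum, in electronic energy at ωB97M-V/def2-TZVP//B3LYP-D3(BJ)/def2-SVP in the gas phase. The blind forecast of 21.0 kcal/mol for the barrier in electronic energy above the reactant at its lowest located minimum at ωB97M-V/def2-TZVP//B3LYP-D3(BJ)/def2-SVP in the gas phase lies 2.3 kcal/mol under the calculated value.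

What of the bond that breaks? The optimised reactant has S4-C8 at 1.92 Å at the reactant end of the path, and the saddle point has S4-C8 at 2.98 Å at the transition state. The forecast of 2.55 Å for S4-C8 is 0.43 Å shorter than the calculated value.

And the bond that forms? The product has N3-C7 at 1.45 Å at the product end of the path, and the saddle point has N3-C7 at 2.18 Å at the transition state. The forecast of 2.25 Å for N3-C7 is 0.07 Å longer than the calculated value and counts as a hit.

What do the end atoms of the migrating group carry? The charges are IAO charges and the bond orders are of Wiberg's kind, in the IAO basis, at B3LYP-D3(BJ)/def2-SVP. The path opens with S4 with a charge of 0.18 e at the reactant end of the path, and next comes S4 with a charge of -0.10 e at the transition state. Beside these stand N3 with a charge of -0.24 e at the reactant end of the path and N3 with a charge of -0.35 e at the transition state.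

How do the remaining bonds of the ring stand at the saddle point? Among the three carbons of the chain, the optimised structure has a C8-C6 bond order of 1.56 and a C6-C7 bond order of 1.32. Within the thiocyanate unit, it has a C5-S4 bond order of 1.55 and an N3-C5 bond order of 2.37.

How far have the forming and breaking bonds come? The saddle point carries an N3-C7 bond order of 0.28 and an S4-C8 bond order of 0.13. In terms of progress, N3-C7 has made 28% of its change in bond order, and S4-C8 has made 85% of its change in bond order. As a sequence, along the path S4-C8 changes before N3-C7. For the course of the whole step, the path runs in two stages through a single transition state, with no minimum between them. On average the two forming and breaking bonds stand at 57% of their change in bond order at the transition state. On the look of the transition state, the blind forecast that the transition state would be early does not hold: the saddle point is central.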